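What happens, bond by bond, when diazoethane meets methoxyacetonitrile, and how far does the barrier of this step depend on the kind of calculation?

Let us begin with the drawing: `C[CH:8]=[N+:1]=[N-:4].COC[C:7]#[N:5]>>COC[C:7]1=[N:5][N:4]=[N:1][C@H:8]1C`. On the diazo side, C8 carries a methyl group and one hydrogen, and it is doubly bonded to N1. N1 bears the formal positive charge, and the terminal N4, bonded to N1 alone, bears the formal negative charge. On the nitrile side, C7 carries a methoxymethyl group and is triply bonded to N5, which has no other neighbour.

As drawn, from left to right, this step is a 1,3-dipolar cycloaddition of a diazo compound to a nitrile.

Now take the bonds one at a time. Two bonds form: C8-C7 joins the carbon of the diazo compound to the carbon of the nitrile, and N4-N5 joins the terminal nitrogen of the diazo compound to the nitrogen of the nitrile. C8-N1 drops to a single bond. C7-N5 drops to a double bond. N1-N4 is drawn as a double bond on both sides of the arrow. The methyl group and the methoxymethyl group stand outside these changes: none of their own bonds is among the bonds that change. At the saddle point, the reacting atoms C8, N1, N4, N5 and C7 form a ring of five atoms.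

The product holds a new ring of five atoms, closed by C8-C7 and N4-N5, and it carries no formal charges. C8 now bears the methyl group, its hydrogen, N1 and C7, and it is a stereocentre drawn with one configuration. C7 keeps the methoxymethyl group.

Barriers from the separated molecules, in electronic energy, in the gas phase, on geometries optimised at B3LYP-D3(BJ)/def2-SVP. At M06-2X/def2-TZVP this step's barrier is 17.0 kcal/mol, at ωB97M-V/def2-TZVP 15.4 kcal/mol: a move by -1.6 kcal/mol. Eight of ten of the 47 steps of its class computed alike show a move between -2.9 kcal/mol and -1.0 kcal/mol, with a median of -1.8 kcal/mol: this step lies inside that span. A next step of this class computed alike: its barrier at M06-2X/def2-TZVP plus the class's median, give or take 1.1 kcal/mol, is what to expect at ωB97M-V/def2-TZVP: it held in eight of ten or more of these steps. On this step itself 17.0 kcal/mol with the median added gives 15.2 kcal/mol, 0.2 kcal/mol from the 15.4 kcal/mol at ωB97M-V/def2-TZVP: within that allowance; with nothing added the two barriers lie 1.6 kcal/mol apart; this step is one of the 47 steps counted.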